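Let us start with the ring of six atoms in which the bonds change, and put the whole reaction on the board: `COC(=O)[C:8]([C:5](C)=[CH2:1])=[CH2:6].FC(F)[CH:3]=[O:2]>>COC(=O)[C:8]1=[C:5](C)[CH2:1][C@@H:3](C(F)F)[O:2][CH2:6]1`. Going round that ring we read C1, C5, C8, C6, O2, C3 and back to C1. As drawn, from left to right, this step is a hetero-Diels-Alder reaction of a diene with a heterodienophile. Two new bonds close the ring: C1-C3 forms, and C6-O2 forms. C3-O2 drops to a single bond, as do C1-C5 and C8-C6, while C5-C8 rises to a double bond. The ester group stays on C8, the methyl group on C5 and the difluoromethyl group on C3. The transition state we are looking at is the endo one, with the difluoromethyl group as the reference group.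

So what do we mean when we say the barrier of this step? Counted from where, and with which method? How many different numbers can one saddle point carry? We fix our terms on the board: the setting, unless another is named: electronic energy, ωB97M-V/def2-TZVP//B3LYP-D3(BJ)/def2-SVP, the gas phase, with a barrier measured from the separated molecules. For our saddle point, the calculation gives a barrier of 14.5 kcal/mol at ωB97M-V/def2-TZVP//B3LYP-D3(BJ)/def2-SVP in the gas phase, in electronic energy, above the separated molecules.

Now the starting point of the count. The two partners also form a complex, and that minimum at the reactant end of the path is a starting point of its own. The same saddle point carries a barrier of 19.4 kcal/mol at ωB97M-V/def2-TZVP//B3LYP-D3(BJ)/def2-SVP in the gas phase, in electronic energy, above the complex of the two partners. Counted from the complex of the two partners the barrier in electronic energy at B3LYP-D3(BJ)/def2-SVP in the gas phase is 6.7 kcal/mol higher than counted from the separated molecules. One caution: in a basis of this size each partner borrows the other's basis functions once the two are close, which lowers the complex and the transition state by a few kcal/mol against the separated molecules (basis-set superposition).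

Next we leave every structure as it stands and change only the method. What does each one give? Level after level on the same structures (the saddle point and the minima on both sides, from B3LYP-D3(BJ)/def2-SVP), the barrier in electronic energy above the separated molecules in the gas phase reads 8.2 kcal/mol at B3LYP-D3(BJ)/def2-SVP, 6.4 kcal/mol at PBE0-D3(BJ)/def2-SVP, 14.1 kcal/mol at ωB97X-D/6-311+G(d,p), 11.7 kcal/mol at ωB97X-D/def2-SVP and 14.5 kcal/mol at ωB97M-V/def2-TZVP. Beside that row we write the differences, one line for each method. With B3LYP-D3(BJ)/def2-SVP as the reference, PBE0-D3(BJ)/def2-SVP//B3LYP-D3(BJ)/def2-SVP gives a barrier, counted from the separated molecules, that is 1.8 kcal/mol lower, in electronic energy in the gas phase. On the next line, with B3LYP-D3(BJ)/def2-SVP as the reference, ωB97X-D/def2-SVP//B3LYP-D3(BJ)/def2-SVP gives a barrier, counted from the separated molecules, that is 3.5 kcal/mol higher, in electronic energy in the gas phase. On the line below it, with B3LYP-D3(BJ)/def2-SVP as the reference, ωB97X-D/6-311+G(d,p)//B3LYP-D3(BJ)/def2-SVP gives a barrier, counted from the separated molecules, that is 5.9 kcal/mol higher, in electronic energy in the gas phase.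

Last, what happens to the barrier when we surround the structures? At B3LYP-D3(BJ)/def2-SVP, in electronic energy, a conductor-like polarizable continuum model of toluene in place of the gas phase moves the barrier, counted from the separated molecules, by 0.0 kcal/mol: the two values count as about the same. Likewise, at B3LYP-D3(BJ)/def2-SVP, in electronic energy, the SMD (solvation model based on density) continuum model of toluene in place of the gas phase moves the barrier, counted from the separated molecules, by 0.1 kcal/mol: the two values count as about the same. With the other solvent, at B3LYP-D3(BJ)/def2-SVP, in electronic energy, a conductor-like polarizable continuum model of acetonitrile in place of the gas phase moves the barrier, counted from the separated molecules, by 0.0 kcal/mol: the two values count as about the same. In the same way, at B3LYP-D3(BJ)/def2-SVP, in electronic energy, the SMD (solvation model based on density) continuum model of acetonitrile in place of the gas phase moves the barrier, counted from the separated molecules, by 0.5 kcal/mol: the two values count as about the same.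

And where does the step lead, once the ring has closed? We write down a reaction energy of -29.4 kcal/mol at ωB97M-V/def2-TZVP//B3LYP-D3(BJ)/def2-SVP in the gas phase, in electronic energy, between the minima at the two ends of the path. We add a reaction energy of -29.4 kcal/mol at B3LYP-D3(BJ)/def2-SVP in the gas phase, in electronic energy, between the minima at the two ends of the path.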